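`C[C@H:7]([CH2:4]C#N)[O:8][CH:9]=[O:5]>>C/[CH:7]=[CH:4]\C#N.[O:8]=[CH:9][OH:5]`

`CO[CH2:4][C@@H:7](C)[O:8][CH:9]=[O:5]>>CO/[CH:4]=[CH:7]\C.[O:8]=[CH:9][OH:5]`

Read from left to right, both reactions drawn here are of one class: each is an ester pyrolysis (syn elimination of an acid from a carboxylic or carbonic ester).

Both reactions start from a formate ester of a secondary alcohol: in each, C7 carries a methyl group and the ester oxygen O8, O8 is joined to the formyl carbon C9, and O5 is the carbonyl oxygen on C9. In both, the H4-O5 bond forms, and the H4-C4 and C7-O8 bonds break. C4-C7 rises to a double bond, O8-C9 rises to a double bond, and C9-O5 drops to a single bond. The reacting atoms form a ring of six atoms at the transition state. The one changed group is the substituent on C7: the cyanomethyl member has a cyano group on C4, the methoxymethyl member a methoxy group there. That cyano or methoxy group thus sits directly on a reacting atom, C4, which is bonded to C7. Each reaction gives formic acid and an alkene with a methyl group on C7 and the cyano or methoxy group on C4, the two drawn cis.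

No lower barrier is named where the two lie within 1.0 kcal/mol; one set of geometries, from B3LYP-D3(BJ)/def2-SVP, serves both kinds of energy, and the harmonic frequencies come from there too; the level and the medium stay the same throughout: B3LYP-D3(BJ)/def2-SVP, in the gas phase; for either member a barrier is the height above the reactant at its lowest located minimum; a zero-point-corrected energy holds the electronic energy and the zero-point energy of the harmonic vibrations. The barriers in electronic energy are 41.3 kcal/mol for the cyanomethyl member and 47.0 kcal/mol for the methoxymethyl member, a gap of 5.7 kcal/mol with the cyanomethyl member as the lower. In the zero-point-corrected energy, the cyanomethyl member has a barrier of 36.9 kcal/mol and the methoxymethyl member one of 41.9 kcal/mol; the cyanomethyl member's is the lower by 5.0 kcal/mol. With the change of the kind of energy the cyanomethyl member's barrier moves by -4.4 kcal/mol and the methoxymethyl member's by -5.1 kcal/mol; the gap between the two, counted as the methoxymethyl member's barrier less the cyanomethyl member's, changes from +5.7 kcal/mol to +5.0 kcal/mol, by 0.7 kcal/mol. Across 157 counted pairs of 169 reactions in this class, barriers move by 4.6 kcal/mol in the median, gaps by 0.2 kcal/mol, each taken without its sign; in eight of ten pairs the gap moves by 0.4 kcal/mol at most; among the 105 pairs with a called gap in electronic energy the order is the same in the zero-point-corrected energy for 102, the other way round for none and too close to call for 3; this pair is one of those counted. Where a further pair of the class comes in, the gap in electronic energy carries over to the zero-point-corrected energy as it is, within 0.4 kcal/mol in eight cases of ten; against a gap's 0.2 kcal/mol, a barrier's own median move is 4.6 kcal/mol: twice as much or more; how true the harmonic treatment is lies outside these numbers. This pair's own move of the gap, 0.7 kcal/mol, lies beyond the 0.4 kcal/mol of eight in ten; and the order stands: the lower barrier is the cyanomethyl member's in electronic energy and in the zero-point-corrected energy.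

How often such an estimate holds was counted on some computed cases of the class; for further cases it may hold less often.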